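Which bonds have to be made and broken in `[BH3-:3][NH3+:6].c1cc(C[CH:9]=[O:8])co1>>[BH2:3][NH2:6].c1cc(C[CH2:9][OH:8])co1`? As drawn, from left to right, this step is a transfer of two hydrogens from an amine borane to a carbonyl group. Take the labels with me and you can list the changes yourself. Two bonds must form, H6-O8 and H3-C9, and two must break, H6-N6 and B3-H3. In the same step C9-O8 drops to a single bond.

What is each molecule? One is the amine borane `[BH3-:3][NH3+:6]`. You see B3 carrying three hydrogens and a formal negative charge, and H3 is one of those hydrogens. N6 carries three hydrogens and a formal positive charge, and H6 is one of those. B3 and N6 are bonded to each other, so the two hydrogens that move start on neighbouring atoms of one molecule.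

And the other molecule? It is the aldehyde `[O:8]=[CH:9]Cc1ccoc1`. Start at the oxygen: O8 is double-bonded to C9 and bears nothing else. C9 carries one hydrogen of its own and a methylene group, and that methylene group links it to a furan ring, a five-membered ring of four carbons and one oxygen. Where on the ring does the chain attach? At a carbon one atom removed from the ring carbon next to the oxygen's far side is the wrong way to count it, so count from the oxygen: the attachment is at the third ring position. No bond of the ring stands among the changes.

What is new in the products? In the alcohol `[OH:8][CH2:9]Cc1ccoc1`, O8 bears the former H6, and C9 bears the former H3 beside its original hydrogen. The other product, `[BH2:3][NH2:6]`, has two hydrogens on B3, two on N6 and no formal charges.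

Both barriers are electronic energies in the gas phase, counted from the complex of the two partners, on geometries from B3LYP-D3(BJ)/def2-SVP. From the separated molecules this step's barrier at B3LYP-D3(BJ)/def2-SVP reads -3.7 kcal/mol: the minus sign means that the saddle point lies below them; they first bind to a complex 13.2 kcal/mol below them, and from that complex the barriers here are counted. Keep basis-set superposition in mind: with a double-zeta basis, partners that sit close use each other's basis functions, so the complex and the saddle point both come out a few kcal/mol too low relative to the separated molecules. 9.5 kcal/mol at B3LYP-D3(BJ)/def2-SVP, 13.5 kcal/mol at ωB97M-V/def2-TZVP: this step's barrier moves by +4.0 kcal/mol between the two. Its class, 155 steps computed alike, has a median of +3.4 kcal/mol for that change, with eight of ten from +2.4 kcal/mol to +4.3 kcal/mol: this step lies inside that span. A next step of this class computed alike: its barrier at B3LYP-D3(BJ)/def2-SVP plus the class's median, give or take 1.0 kcal/mol, is what to expect at ωB97M-V/def2-TZVP: it held in eight of ten or more of these steps. This step's own sum, 12.9 kcal/mol, misses its barrier at ωB97M-V/def2-TZVP by 0.6 kcal/mol: within the allowance; taken as it is, the barrier at B3LYP-D3(BJ)/def2-SVP misses that at ωB97M-V/def2-TZVP by 4.0 kcal/mol; this step is itself among the 155 steps counted.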